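`CS[C:4](=[S:5])[O:3][CH2:1][CH2:7]N(C)C(C)=O`

What sits on the reacting atoms? C4 carries a methylsulfanyl group, and it is bound to S5 by a double bond and to O3 by a single bond. O3 leads on to the methylene carbon C1, and C1 is bonded to C7. C7 bears H7, another hydrogen and an amide nitrogen, and that nitrogen carries a methyl group and an acetyl group. The reaction as drawn is `CS[C:4](=[S:5])[O:3][CH2:1][CH2:7]N(C)C(C)=O>>CS[C:4]([SH:5])=[O:3].CC(=O)N(C)[CH:7]=[CH2:1]`.

The step drawn here, read from left to right, is a Chugaev elimination.

What are the molecules on each side? One molecule, `CS[C:4](=[S:5])[O:3][CH2:1][CH2:7]N(C)C(C)=O`, stands on the left. Two stand on the right: `CS[C:4](=[O:3])[SH:5]`, which holds C4, O3, S5 and H7, and `[CH2:1]=[CH:7]N(C)C(C)=O`, which holds C1, C7 and the amide nitrogen.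

Which bonds are lost and which is made? Two bonds break. C1-O3 breaks, and this separates the two product molecules. H7-C7 breaks as well. One bond forms: H7-S5, which places H7 on the sulfur.

Which bonds change their order? C7-C1 rises to a double bond. O3-C4 rises to a double bond. C4-S5 drops to a single bond.

How are the reacting atoms arranged at the saddle point? There S5, C4, O3, C1, C7 and H7 form a ring of six atoms.

What is new in the products? S5 now bears a hydrogen, C4 now bears a carbonyl oxygen, and the amide nitrogen now bears a vinyl group. The methylsulfanyl group, and the methyl and acetyl groups on nitrogen, stay as drawn.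

On geometries from B3LYP-D3(BJ)/def2-SVP throughout: electronic energies in the gas phase, with barriers from the reactant at its lowest located minimum. This step's barrier reads 42.1 kcal/mol at B3LYP-D3(BJ)/def2-SVP and 40.4 kcal/mol at B3LYP-D3(BJ)/def2-TZVP, a move by -1.7 kcal/mol. Of its class 94 steps are computed alike: for them that move has a median of -1.6 kcal/mol, and eight of ten lie between -2.3 kcal/mol and -1.0 kcal/mol: this step lies inside that span. The barrier at B3LYP-D3(BJ)/def2-SVP with the class's median added came within 0.7 kcal/mol of the barrier at B3LYP-D3(BJ)/def2-TZVP in eight of ten or more of these steps: allow for as much on a next step of the class. On this step itself 42.1 kcal/mol with the median added gives 40.5 kcal/mol, 0.1 kcal/mol from the 40.4 kcal/mol at B3LYP-D3(BJ)/def2-TZVP: within that allowance; without the median added the miss is 1.7 kcal/mol; this step is itself among the 94 steps counted.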